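What sits at the reacting atoms of `COc1cccc([N+:8]([CH-:1][C:4](C)=[CH2:3])=[CH2:2])c1>>COc1cccc([N:8]2[CH:1]=[C:4](C)[CH2:3][CH2:2]2)c1`? N8 carries a positive charge and an aryl ring with a methoxy group meta to it, and it is double-bonded to C2, a methylene end. C1 bears the negative charge and one hydrogen, and it links N8 to C4. C4 carries a methyl group and is double-bonded to C3, the second methylene end. As drawn, from left to right, this step is a 1,5-electrocyclisation of a C-vinyl azomethine ylide. Which bond is new? C2-C3 forms, joining the two methylene ends. And what becomes of the two double bonds you started with? N8-C2 drops to a single bond, and C4-C3 drops to a single bond. C1-C4 rises to a double bond. New in the product, `COc1cccc([N:8]2[CH:1]=[C:4](C)[CH2:3][CH2:2]2)c1`, is a five-membered ring through N8, C1, C4, C3 and C2. C2 and C3 are now neighbouring methylene groups of that ring, and the formal charges on N8 and C1 are gone. Electronic energies in the gas phase, barriers from the reactant at its lowest located minimum; both levels on geometries from B3LYP-D3(BJ)/def2-SVP. This step's barrier is 8.1 kcal/mol at B3LYP-D3(BJ)/def2-SVP and 8.2 kcal/mol at ωB97M-V/def2-TZVP: it moves by +0.1 kcal/mol. For that change the class's median is -1.5 kcal/mol over 102 steps computed alike; eight of ten lie between -1.9 kcal/mol and -0.5 kcal/mol; this step lies over the upper end of that span. In eight of ten or more of these steps the class's median, added to the barrier at B3LYP-D3(BJ)/def2-SVP, gave the barrier at ωB97M-V/def2-TZVP to within 1.0 kcal/mol: on a next step of the class computed alike allow for that much. Left as it stands, this step's 8.1 kcal/mol at B3LYP-D3(BJ)/def2-SVP lies 0.1 kcal/mol from its barrier at ωB97M-V/def2-TZVP; with the median added the sum reads 6.6 kcal/mol and misses by 1.6 kcal/mol: outside the allowance; here the barrier at B3LYP-D3(BJ)/def2-SVP taken as it is lies nearer than the sum. This step is itself among the 102 steps counted.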